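At the reactant end of the path, before any bond has started to change, the molecule is the ylide `CC#[N+][CH-]/C=C(\C)[N+](=O)[O-]`. The step as drawn, with its reacting atoms labelled, is `C[C:3]#[N+:10][CH-:8]/[CH:6]=[C:2](/[N+](=O)[O-])[CH3:7]>>C/[CH:3]=[N:10]/[CH:8]=[CH:6]\[C:2]([N+](=O)[O-])=[CH2:7]`. As drawn, from left to right, this step is a [1,6] shift of hydrogen from a methyl group, cis to the dipole on the far carbon of the vinyl group, to the nitrile carbon of a C-vinyl nitrile ylide, giving a 2-azatriene.

C3 carries a methyl group and stands in a triple bond to N10, which bears a formal positive charge. N10 is bonded to C8, which bears a formal negative charge. C8 is bonded to C6, C6 stands in a double bond to C2, and C2 carries the nitro group and the methyl carbon C7. C7 holds three hydrogens, H7 among them. In the drawn product, `[CH2:7]=[C:2](/[CH:6]=[CH:8]\[N:10]=[CH:3]\C)[N+](=O)[O-]`, the former H7 stands on C3, C7 holds two hydrogens, and the formal charges on N10 and C8 are gone. H7-C7 breaks and H7-C3 forms. The atom H7 moves between the two ends of the chain C7, C2, C6, C8, N10, C3. As drawn, C7-C2 and C6-C8 rise to double bonds, C2-C6 drops to a single bond, and N10-C3 is a double bond on the product side.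

To follow the step along its path, one convention is needed: the setting, unless another is named: electronic energy, B3LYP-D3(BJ)/def2-SVP, the gas phase, with a barrier measured from the minimum at the reactant end of the path. Likewise, the bond orders are of Wiberg's kind, in the IAO basis.

How far does H7 stand from C7 and from C3 at a point on the climb? Once 26% of the stretch of the path in which the bonds change lies behind, the electronic energy at B3LYP-D3(BJ)/def2-SVP in the gas phase has come to 8.9 kcal/mol above the minimum at the reactant end of the path; H7-C3 measures 1.80 Å (bond order 0.11), H7-C7 measures 1.13 Å (0.83). Along the path the bonds change in one stage.

Where does the transition state lie? 53% of the stretch of the path in which the bonds change lies before the transition state. How high does that saddle point stand? The path's own value is a 12.9 kcal/mol barrier above the minimum at the reactant end of the path, in electronic energy at B3LYP-D3(BJ)/def2-SVP in the gas phase. Beside it stands a 13.6 kcal/mol barrier above the minimum at the reactant end of the path, in electronic energy at ωB97M-V/def2-TZVP//B3LYP-D3(BJ)/def2-SVP in the gas phase. How far have the two bonds to H7 changed at the saddle point? The two forming and breaking bonds have made 44% of their change in bond order at the transition state, on average: by that measure (under 40% early, over 60% late) it is central; where it lies on the way, in per cent of the stretch, is another measure.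

The atoms to look at on the saddle point are again H7, C3 and C7. Once 53% of the stretch of the path in which the bonds change lies behind, the electronic energy at B3LYP-D3(BJ)/def2-SVP in the gas phase has come to 12.9 kcal/mol above the minimum at the reactant end of the path; H7-C3 measures 1.41 Å (bond order 0.40), H7-C7 measures 1.30 Å (0.53).

The path goes on beyond the point at 53% of that stretch: the energy there is still 30.6 kcal/mol above the minimum at the product end of the path. The step comes out with a -17.7 kcal/mol reaction energy between the minima at the two ends of the path, in electronic energy at B3LYP-D3(BJ)/def2-SVP in the gas phase.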